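`CCC(=O)[C:1](=[CH2:4])[C:3](C(=O)OC)=[N+:7]=[N-:8]`

Which bonds have to be made and broken among C1, C3, C4, N7 and N8 in `CCC(=O)[C:1](=[CH2:4])[C:3](C(=O)OC)=[N+:7]=[N-:8]>>CCC(=O)[C:1]1=[C:3](C(=O)OC)[N:7]=[N:8][CH2:4]1`?

As drawn, from left to right, this step is a 1,5-electrocyclisation of a vinyldiazo compound to a 3H-pyrazole.

One bond has to be made, C4-N8, and none is lost outright. Three others change order as drawn: C4-C1 and C3-N7 each drop to a single bond, and C1-C3 rises to a double bond.

What does the reactant bring to these atoms? It is an open chain. C1 carries the methylene end C4 by a double bond, a propanoyl group through its ketone carbon, and C3 by a single bond. C3 carries the methyl ester group and the diazo group, in which N7 bears the formal positive charge and the terminal N8 the formal negative one.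

What is new in the product? A five-membered ring of C1, C3, N7, N8 and C4 has closed, and C4 is now a ring methylene bound to N8. The formal charges are gone, and the carbon-nitrogen bond of the diazo group drops to a single bond.

The geometries come from B3LYP-D3(BJ)/def2-SVP; the barriers, electronic energies in the gas phase, count from the reactant at its lowest located minimum. -0.6 kcal/mol: by so much this step's barrier moves from B3LYP/def2-SVP, 32.0 kcal/mol, to B3LYP-D3(BJ)/def2-SVP, 31.4 kcal/mol. Eight of ten of the 65 steps of its class computed alike show a move between -0.7 kcal/mol and -0.1 kcal/mol, with a median of -0.3 kcal/mol: this step lies inside that span. In the median the class hardly moves, by -0.3 kcal/mol: what matters is the allowance; for a next step of this class computed alike, add the class's median to its barrier at B3LYP/def2-SVP and allow 0.4 kcal/mol either way for the barrier at B3LYP-D3(BJ)/def2-SVP: the sum lay that near in eight of ten or more of the steps counted. Left as it stands, this step's 32.0 kcal/mol at B3LYP/def2-SVP lies 0.6 kcal/mol from its barrier at B3LYP-D3(BJ)/def2-SVP; adding the median gives 31.7 kcal/mol and leaves 0.3 kcal/mol: within the allowance. The 65 steps counted include this step.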